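`COc1cccc([C:1](=[O:7])[CH:8]=[C:9]=[O:10])c1.C[CH:2]=[O:3]`

The bonds to be made are O7-C2 and C9-O3, and the bonds to be reduced from double to single are O7-C1, C8-C9 and C2-O3, in the reaction `COc1cccc([C:1](=[O:7])[CH:8]=[C:9]=[O:10])c1.C[CH:2]=[O:3]>>COc1cccc([C:1]2=[CH:8][C:9](=[O:10])[O:3][C@H:2](C)[O:7]2)c1`. The step drawn here, read from left to right, is a [4+2] cycloaddition of an alpha-oxoketene with a carbonyl compound to a 1,3-dioxin-4-one.

The ketene `COc1cccc([C:1](=[O:7])[CH:8]=[C:9]=[O:10])c1` carries a chain of three carbons. C1 is a ketone carbon, double-bonded to O7 and attached to a phenyl ring that has a methoxy group meta to that attachment. C8 bears one hydrogen and links C1 to C9. C9 is the ketene carbon, double-bonded to both C8 and O10. The second molecule, `C[CH:2]=[O:3]`, is acetaldehyde: C2 is its carbonyl carbon, bearing a methyl group and a hydrogen, and O3 is its carbonyl oxygen. The phenyl ring, the methoxy group and the methyl group carry no bond that changes as drawn.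

The ketone oxygen O7 bonds to the aldehyde carbon C2, and the aldehyde oxygen O3 bonds to the ketene carbon C9. In the same step, C1-C8 rises to a double bond. The product `COc1cccc([C:1]2=[CH:8][C:9](=[O:10])[O:3][C@H:2](C)[O:7]2)c1` contains a new six-membered ring made up of O7, C1, C8, C9, O3 and C2. C2 is now an acetal carbon, bearing two ring oxygens, the methyl group and a hydrogen, and it is drawn with a defined configuration. C9 is now an ester carbonyl carbon, bearing O10 outside the ring and O3 within it. C1 bears O7, the phenyl ring and its double bond to C8.

The geometries come from B3LYP-D3(BJ)/def2-SVP; the barriers, electronic energies in the gas phase, count from the complex of the two partners. Counted from the separated molecules this step's barrier at B3LYP-D3(BJ)/def2-SVP is negative, -2.5 kcal/mol: the two first bind to a complex 7.4 kcal/mol below them, and the saddle point still lies below where they started; so the barriers here count from that complex. The depth of the complex is no sharp number here: in a double-zeta basis close partners borrow each other's basis functions, and that lowers both the complex and the transition state by a few kcal/mol against the separated molecules. +2.0 kcal/mol: by so much this step's barrier moves from B3LYP-D3(BJ)/def2-SVP, 4.9 kcal/mol, to B3LYP-D3(BJ)/def2-TZVP, 6.9 kcal/mol. In its class, 248 steps computed alike, the same change comes to +1.7 kcal/mol in the median and to between +0.8 kcal/mol and +2.4 kcal/mol in eight of ten: this step lies inside that span. What to allow for on a next step of this class computed alike: 0.9 kcal/mol around the barrier at B3LYP-D3(BJ)/def2-SVP with the class's median added, as in eight of ten or more of these steps. For this step too the sum came within the allowance: 6.6 kcal/mol, 0.3 kcal/mol from its barrier at B3LYP-D3(BJ)/def2-TZVP; with nothing added the two barriers lie 2.0 kcal/mol apart; this step is itself among the 248 steps counted.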